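How high is the barrier when this azide meets this alkyne, and does it matter which energy I quote?

Let us begin with the drawing: `CC(C)[N:9]=[N+:6]=[N-:5].c1coc(C[C:7]#[CH:3])n1>>CC(C)[n:9]1[n:6][n:5][c:7](Cc2ncco2)[cH:3]1`. The isopropyl group sits on N9, one end of the azide chain N9, N6, N5, and N5 is the bare end of that chain. On the alkyne, C3 carries only hydrogen, while C7 carries a methylene link to the oxazole ring. As drawn, from left to right, this step is a 1,3-dipolar cycloaddition of an azide to an alkyne. Two bonds form, N9-C3 and N5-C7, and they close a five-membered ring. In the product, C3 keeps its hydrogen and C7 keeps the methylene link.

What might one guess from these structures alone? The forecaster reasoned that neither partner would carry a strongly activating group. The forecaster expected the alkyne to act close to a simple alkyl-substituted one, with the oxazole too far removed to conjugate with the triple bond. It reasoned that the frontier-orbital gap would stay fairly large, and it expected the barrier of an unactivated thermal addition. The forecaster expected that distorting both partners would cost energy too. For the reaction energy, the forecaster reasoned that trading two pi bonds for two sigma bonds would release energy, and it expected the new ring to add to that release. It expected the azide's lost stabilization to count against this.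

Now we can turn to the saddle point, where the reacting atoms form a ring of five atoms. Here the level is ωB97M-V/def2-TZVP//B3LYP-D3(BJ)/def2-SVP in the gas phase, energies are told in electronic energy and a barrier is measured from the separated molecules, save where something else is named. The calculation gives a barrier that comes to 19.1 kcal/mol above the separated molecules, in electronic energy at ωB97M-V/def2-TZVP//B3LYP-D3(BJ)/def2-SVP in the gas phase. The blind forecast of 25.0 kcal/mol for the barrier in electronic energy above the separated molecules at ωB97M-V/def2-TZVP//B3LYP-D3(BJ)/def2-SVP in the gas phase proved 5.9 kcal/mol too high.

Your second question matters, since one saddle point can be quoted as several numbers, so let us go through them kind by kind. Zero-point energy is the vibrational energy that a molecule keeps even at absolute zero. With that term in place we reach a barrier that comes to 19.8 kcal/mol above the separated molecules, in electronic energy with zero-point energy at ωB97M-V/def2-TZVP//B3LYP-D3(BJ)/def2-SVP in the gas phase. Enthalpy comes next, with a barrier that comes to 19.5 kcal/mol above the separated molecules, in enthalpy at ωB97M-V/def2-TZVP//B3LYP-D3(BJ)/def2-SVP in the gas phase. Turning to free energy, we meet a barrier that comes to 31.5 kcal/mol above the separated molecules, in free energy (harmonic, 1 atm) at ωB97M-V/def2-TZVP//B3LYP-D3(BJ)/def2-SVP in the gas phase. Treating the low modes differently yields a barrier that comes to 32.9 kcal/mol above the separated molecules, in free energy (low modes after Grimme, 1 atm) at ωB97M-V/def2-TZVP//B3LYP-D3(BJ)/def2-SVP in the gas phase. A change of standard state brings us to a barrier that comes to 29.6 kcal/mol above the separated molecules, in free energy (harmonic, 1 M) at ωB97M-V/def2-TZVP//B3LYP-D3(BJ)/def2-SVP in the gas phase. The same standard state with the Grimme treatment yields a barrier that comes to 31.0 kcal/mol above the separated molecules, in free energy (low modes after Grimme, 1 M) at ωB97M-V/def2-TZVP//B3LYP-D3(BJ)/def2-SVP in the gas phase.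

And where does the step lead? The step has a -77.4 kcal/mol reaction energy between the separate, relaxed molecules of the two sides, in electronic energy at ωB97M-V/def2-TZVP//B3LYP-D3(BJ)/def2-SVP in the gas phase. The blind forecast of -62.0 kcal/mol for the reaction energy in electronic energy between the separate, relaxed molecules of the two sides at ωB97M-V/def2-TZVP//B3LYP-D3(BJ)/def2-SVP in the gas phase proved 15.4 kcal/mol too high. The path shows a -74.6 kcal/mol reaction energy between the minima at the two ends of the path, in electronic energy at ωB97M-V/def2-TZVP//B3LYP-D3(BJ)/def2-SVP in the gas phase. That path also carries a -73.7 kcal/mol reaction energy between the minima at the two ends of the path, in electronic energy at B3LYP-D3(BJ)/def2-SVP in the gas phase.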